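The bonds at stake in `C[N:9]([C:5](C(F)F)=[O:3])[Si:1](C)(C)C>>C/[N:9]=[C:5](\C(F)F)[O:3][Si:1](C)(C)C` sit around a single carbon. Si1-O3 forms and Si1-N9 breaks. N9-C5 rises to a double bond, and C5-O3 drops to a single bond. Both O3 and N9 are bonded to C5 on each side of the arrow, so the silicon group ends up on the other of the two atoms attached to that carbon. The three methyl groups on silicon, the methyl group on N9 and the difluoromethyl group on C5 keep their places as drawn.

As drawn, from left to right, this step is a 1,3-shift of a silyl group from nitrogen to oxygen.

Three things are open. How high is the saddle point between these two structures? From which minimum is that height counted, and what does the choice of that minimum do to the figure? And what becomes of the figure when the same geometries are given their energies at other levels?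

To put numbers on these questions, one convention is needed: what follows is electronic energy at ωB97M-V/def2-TZVP on geometries from B3LYP-D3(BJ)/def2-SVP in the gas phase wherever nothing else is named, with each barrier counted from the reactant at its lowest located minimum. The calculation finds an 18.6 kcal/mol barrier in electronic energy above the reactant at its lowest located minimum at ωB97M-V/def2-TZVP//B3LYP-D3(BJ)/def2-SVP in the gas phase for this step.

A barrier needs a zero. The reactant here is one molecule, so no complex of two partners enters the count. The minimum at the reactant end of the path is a starting point of its own, and from there the path shows an 18.6 kcal/mol barrier in electronic energy above the minimum at the reactant end of the path at ωB97M-V/def2-TZVP//B3LYP-D3(BJ)/def2-SVP in the gas phase.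

The geometries can now stay fixed while the energy alone is evaluated anew. With the saddle point and the minima on both sides kept as optimised at B3LYP-D3(BJ)/def2-SVP, the barrier in electronic energy above the reactant at its lowest located minimum in the gas phase comes to 20.5 kcal/mol at B3LYP-D3(BJ)/def2-SVP, 19.6 kcal/mol at B3LYP-D3(BJ)/6-31G(d), 22.2 kcal/mol at M06-2X/6-311+G(d,p), 19.8 kcal/mol at M06-2X/6-31G(d) and 18.6 kcal/mol at ωB97M-V/def2-TZVP.

Each of these entries can also be held against the level on which the geometries were optimised. Staying with the same functional, in electronic energy in the gas phase, the change from B3LYP-D3(BJ)/def2-SVP to B3LYP-D3(BJ)/6-31G(d)//B3LYP-D3(BJ)/def2-SVP moves the barrier, counted from the reactant at its lowest located minimum, by 1.0 kcal/mol, which counts as about the same. Turning to the other functional, in electronic energy in the gas phase, the change from B3LYP-D3(BJ)/def2-SVP to M06-2X/6-31G(d)//B3LYP-D3(BJ)/def2-SVP moves the barrier, counted from the reactant at its lowest located minimum, by 0.7 kcal/mol, which counts as about the same. The remaining comparison with that functional is this: in electronic energy in the gas phase, the change from B3LYP-D3(BJ)/def2-SVP to M06-2X/6-311+G(d,p)//B3LYP-D3(BJ)/def2-SVP raises the barrier, counted from the reactant at its lowest located minimum, by 1.6 kcal/mol.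

What remains is the end of the path, the structure with silicon on O3. The step has a reaction energy of 2.7 kcal/mol in electronic energy between the minima at the two ends of the path at ωB97M-V/def2-TZVP//B3LYP-D3(BJ)/def2-SVP in the gas phase. The same path shows a reaction energy of 4.4 kcal/mol in electronic energy between the minima at the two ends of the path at B3LYP-D3(BJ)/def2-SVP in the gas phase.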